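Notes to self on this ring contraction. Start with the drawing: `C=[C:3]1C[C:7](C)=[C:2](N)[O:9]1` is a five-membered ring that holds one oxygen, O9. C3 sits next to O9 and carries an exocyclic methylene group. On the other side of O9 stands C2, which bears the amino group and is doubly bonded to C7. C7 carries a methyl group and is linked through a ring methylene to C3. The product is `C=[C:3]1C[C:7]1(C)[C:2](N)=[O:9]`: a three-membered carbon ring with the methylene group still on C3, and with a methyl group and a carboxamide group on C7.

What has to happen, read off the two drawings: C3-O9 breaks and C3-C7 forms. C2-O9 rises to a double bond. C2-C7 drops to a single bond. So C3 leaves the oxygen and lands on carbon, and the reacting atoms C3, O9, C2 and C7 make up a ring of four atoms at the transition state.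

Now what one would expect from the structures alone. The forecaster reasoned that stretching C3-O9 would put positive charge on C3, and, mistakenly, that the exocyclic methylene would spread this charge; a cation at C3 would be vinylic, and its empty orbital could not conjugate with that double bond. It thought that the electrons left on O9 would be taken up by the amino-substituted unit, and that the amino group should make this loosening easy. It reasoned that the negative charge would be directed to C7, the atom that must attack C3. So the forecaster expected C3-O9 to change before C3-C7, with the new bond expected only once the ring had opened. The forecaster pictured a path in two stages through one transition state. It expected that transition state to be late, near the point where C3-C7 would begin to form. For the barrier the forecaster argued that a shift of this kind should be costly, but that the amino group would bring the cost down.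

Conventions before any number: barriers are counted from the minimum at the reactant end of the path; unless something else is named they are given in electronic energy, in the gas phase, at B3LYP-D3(BJ)/def2-SVP. Also, by bond order is meant the Wiberg bond order in the IAO basis, by charge the IAO charge.

Now walk along the path from the reactant end. The thing to look at on the way up is the pair of distances from C3, one to O9 and one to C7. In the calculation, 26% into the stretch of the path in which the bonds change, the electronic energy at B3LYP-D3(BJ)/def2-SVP in the gas phase stands at 41.8 kcal/mol above the minimum at the reactant end of the path; C3-C7 is 2.16 Å long (bond order 0.07), C3-O9 is 1.77 Å long (0.73).

Next stop is the top of the profile, same two distances, same two bond orders. Here, 53% into that stretch the energy stands at 59.5 kcal/mol; C3-C7 is 2.04 Å long (bond order 0.39), C3-O9 is 2.08 Å long (0.30). This point is the saddle point itself, and the climb comes out as a barrier of 59.5 kcal/mol in electronic energy above the minimum at the reactant end of the path at B3LYP-D3(BJ)/def2-SVP in the gas phase. A single-point check on the same geometry gives a barrier of 62.1 kcal/mol in electronic energy above the minimum at the reactant end of the path at ωB97M-V/def2-TZVP//B3LYP-D3(BJ)/def2-SVP in the gas phase.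

Where does that leave the height? The blind forecast of 37.0 kcal/mol for the barrier in electronic energy above the minimum at the reactant end of the path at B3LYP-D3(BJ)/def2-SVP in the gas phase came out 22.5 kcal/mol too low.

On the location of the saddle point, the blind forecast that the transition state would be late does not hold: judged by how far the bond changes have come, the transition state is central.

As for the sequence of the two bonds, the forecast that C3-O9 would change before C3-C7 along the path has the numbers leaning its way: they put C3-O9 ahead, though not by enough on every measure for a firm call.

Last item, the profile of the path as a whole: the forecast that the path would run in two stages does not hold: the path runs in one stage.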